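`OC[C@H]1O[C@H]([C@@H]([C@@H]1O)O)n1c2nc(S[CH2:3][CH:5]3[CH2:2][CH2:7][CH2:1][CH2:6][CH2:4]3)nc(N)c2nc1`

The moving part of this molecule is the carbon ring C5-C2-C7-C1-C6-C4, which carries one substituent, the methylene C3 attached at C5. From C3 a sulfur atom leads to a purine, which also bears an amino group and a five-membered sugar ring with its hydroxyl groups.

`OC[C@H]1O[C@H]([C@@H]([C@@H]1O)O)n1c2nc(S[CH2:3][CH:5]3[CH2:2][CH2:7][CH2:1][CH2:6][CH2:4]3)nc(N)c2nc1`

The motion is a cyclohexane ring moving out of its chair. The chair is the one in which C3 on C5 is equatorial. The origin of coordinates and energies is OrbMol v2 (a neural network potential).

The forecaster treated the ring as a monosubstituted cyclohexane, with nothing on it beyond C3 to add strain, and took the parent ring as the baseline for both the barrier and the twist-boat. The substituent was judged to change that baseline only modestly. In the twist-boat, C3 was thought able to take a pseudo-equatorial site clear of the flagpole contacts, leaving the end form near the parent value, perhaps a little above it from extra gauche contact at the branched carbon C5. On the way up, the torsions around C5-C2 and C5-C4 had to flatten, which was taken to cost a little extra unless the path placed C5 at the flap end, as the lowest path was expected to do. The sulfur link and the purine were placed well away from the ring hydrogens, though weak dispersion contact with the ring faces was allowed to shift a little as the ring distorted. The sugar and its hydroxyls were dismissed as too remote, provided their hydrogen-bond pattern held. The forecaster therefore committed to values slightly above those of the parent ring.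

A chair stands at the start and a twist-boat at the end. Values are gas-phase electronic energy, measured from the starting form. The calculated path crosses a barrier of 11.4 kcal/mol. The path started from one initial conformer. The forecast of 10.9 kcal/mol for the barrier came out 0.5 kcal/mol too low. The end lies 5.9 kcal/mol above the start. The guess for the end minus the start, 6.2 kcal/mol, proved 0.3 kcal/mol too high. The profile also contains a return barrier of 5.5 kcal/mol. The potential was built to copy ωB97M-V with def2-TZVPD. At the saddle point the total pucker of the ring comes to 0.58 Å; it is 0.57 Å in the chair and 0.78 Å in the twist-boat. Other ways out of this chair, and the other chair, were not computed.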